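The question is what happens, bond by bond, in the step `F[Si:8](F)(F)[CH2:6]/[CH:9]=[CH:5]/Br>>F[Si:8](F)(F)[C@H:5](Br)[CH:9]=[CH2:6]`, and how high its barrier is.

In the drawn reactant, Si8 carries three fluorine atoms and sits on the methylene carbon C6. C6 is joined to C9, C9 is double-bonded to C5, and C5 bears the bromine. In the drawn product, Si8 sits on C5, which keeps its bromine, and C9 is double-bonded to the methylene end C6. The step drawn here, read from left to right, is a 1,3-silyl shift of an allylsilane. Si8-C5 forms and Si8-C6 breaks. C6-C9 rises to a double bond and C9-C5 drops to a single bond.

How far is Si8 from C5 and from C6 at the transition state? The optimised structure has 2.17 Å for Si8-C5 and 2.19 Å for Si8-C6 at the transition state. For scale, the path runs from an Si8-C6 distance of 1.85 Å at the reactant end of the path to an Si8-C5 distance of 1.86 Å at the product end of the path.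

For the next question, the bond orders are of Wiberg's kind, in the IAO basis and the charges are IAO charges, at B3LYP-D3(BJ)/def2-SVP. How far has each of the two silicon-carbon bonds come, and which has come further? The transition state holds Si8-C5 with a bond order of 0.35 at the transition state and Si8-C6 with a bond order of 0.33. In the calculation, Si8-C5 stands at 42% of its change in bond order, and Si8-C6 stands at 61% of its change in bond order. At the transition state, Si8-C6 is further along than Si8-C5.

What happens to the charge on the two carbons that exchange the silicon? The path opens with C6 with a charge of -0.58 e at the reactant end of the path and C5 with a charge of -0.21 e. Next come C6 with a charge of -0.45 e at the transition state and C5 with a charge of -0.40 e.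

Where between reactant and product does this point lie? On average the two forming and breaking bonds stand at 52% of their change in bond order, with a synchronicity of 0.81 at the transition state. The transition state is central, and along the path the bonds change in one stage.

What remains is the energy, and for that unless something else is named, an energy here is an enthalpy at ωB97M-V/def2-TZVP on geometries from B3LYP-D3(BJ)/def2-SVP in the gas phase and a barrier is counted from the reactant at its lowest located minimum. The calculation gives a barrier that comes to 48.2 kcal/mol above the reactant at its lowest located minimum, in enthalpy at ωB97M-V/def2-TZVP//B3LYP-D3(BJ)/def2-SVP in the gas phase.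

Where does the step end? It closes with a 3.1 kcal/mol reaction energy between the reactant and the product, each at its lowest located minimum, in enthalpy at ωB97M-V/def2-TZVP//B3LYP-D3(BJ)/def2-SVP in the gas phase.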